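The reactant `C[C:2](=[O:9])N(C)C[CH2:3][OH:6]` carries two oxygen functions. One is an amide carbonyl: C2 bears a methyl group, the doubly bonded O9 and the nitrogen. The other is a primary alcohol at the end of a two-carbon arm on that same nitrogen: C3 holds H3 and the hydroxyl oxygen O6, and O6 holds H6. The nitrogen also carries a methyl group.

The product `C[CH:2]([OH:9])N(C)C[CH:3]=[O:6]` has the two functions changed in oxidation level. C3 is now an aldehyde carbon, and C2 has a hydrogen and a hydroxyl group beside its methyl group and the nitrogen. With labels the whole change is `CN(C[CH2:3][OH:6])[C:2](C)=[O:9]>>CN(C[CH:3]=[O:6])[CH:2](C)[OH:9]`.

Which bonds have to change for that? Two hydrogens move from the alcohol end to the carbonyl end. C3-H3 breaks and C2-H3 forms, which takes the hydrogen from carbon to carbon. O6-H6 breaks and O9-H6 forms, which takes the other hydrogen from oxygen to oxygen. C3-O6 rises to a double bond and C2-O9 drops to a single bond. The six reacting atoms C2, H3, C3, O6, H6 and O9 make up a ring in the transition state.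

Three things are open. Where on the path does the transition state lie? Do the two bonds that the alcohol end gives up go one after the other, or as a pair? And how high is the top?

Two conventions are needed to follow the path. For the bonds, the bond orders are of Wiberg's kind, in the IAO basis and the charges are IAO charges. For the energies, the level is B3LYP-D3(BJ)/def2-SVP in the gas phase and the energies are given in electronic energy, unless something else is named; a barrier is counted from the minimum at the reactant end of the path.

Where is the top, and where do the two hydrogens stand between their old and new partners there? The calculation gives the summit as follows: 37% into the stretch of the path in which the bonds change, the electronic energy at B3LYP-D3(BJ)/def2-SVP in the gas phase stands at 58.6 kcal/mol above the minimum at the reactant end of the path; C2-H3 is 1.37 Å long (bond order 0.44), O9-H6 is 1.20 Å long (0.44), C3-H3 is 1.37 Å long (0.46), O6-H6 is 1.21 Å long (0.43).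

How high is that as a barrier? The calculation gives a 58.6 kcal/mol barrier in electronic energy above the minimum at the reactant end of the path at B3LYP-D3(BJ)/def2-SVP in the gas phase. On the same geometries a second treatment gives a 61.1 kcal/mol barrier in electronic energy above the minimum at the reactant end of the path at ωB97M-V/def2-TZVP//B3LYP-D3(BJ)/def2-SVP in the gas phase.

Now the question of sequence at the alcohol end, where one hydrogen leaves carbon and the other leaves oxygen. According to the calculation, along the path C3-H3 and O6-H6 change together.

What remains is the side of the path beyond the summit. The things to look at there are the distances of H3 and H6 to the atoms they have left, and the bonds they make at C2 and O9. In the calculation, 76% into the stretch of the path in which the bonds change, the electronic energy at B3LYP-D3(BJ)/def2-SVP in the gas phase stands at 38.3 kcal/mol above the minimum at the reactant end of the path; C2-H3 is 1.12 Å long (bond order 0.85), O9-H6 is 0.98 Å long (0.76), C3-H3 is 1.84 Å long (0.07), O6-H6 is 1.66 Å long (0.11).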